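`C[Se@@:2](=[O:9])[C:7](C)(C)[CH2:8]CCC#N`

I start with the ring: at the saddle point, five reacting atoms form it, Se2, O9, H8, C8 and C7. Here is the step as drawn: `C[Se@@:2](=[O:9])[C:7](C)(C)[CH2:8]CCC#N>>C[Se:2][OH:9].C[C:7](C)=[CH:8]CCC#N`. The step drawn here, read from left to right, is a selenoxide syn elimination.

I read the bonds off the drawing. H8-O9 forms. H8-C8 breaks. C7-Se2 breaks. Se2-O9 drops to a single bond. C8-C7 rises to a double bond. The cyano group stands outside the ring. One molecule goes in and two come out.

The saddle point and the minima on both sides were optimised at B3LYP-D3(BJ)/def2-SVP in gas phase. Every other level I take up is a single point on those geometries. So I have three questions. How high is the barrier at the geometry's own level? What is the reaction energy there? What does each other level give for these two quantities?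

Now I need an energy. What follows is electronic energy at B3LYP-D3(BJ)/def2-SVP in the gas phase, with each barrier counted from the reactant at its lowest located minimum, wherever nothing else is named. The calculation gives a barrier of 17.2 kcal/mol in electronic energy above the reactant at its lowest located minimum at B3LYP-D3(BJ)/def2-SVP in the gas phase. Beside that barrier I write down a reaction energy that comes to 1.4 kcal/mol in electronic energy between the separate, relaxed molecules of the two sides at B3LYP-D3(BJ)/def2-SVP in the gas phase.

That is my reference. I go through the other levels by name, one at a time.

I begin with B3LYP/6-31G(d). Here I find a barrier of 18.7 kcal/mol in electronic energy above the reactant at its lowest located minimum at B3LYP/6-31G(d)//B3LYP-D3(BJ)/def2-SVP in the gas phase. The two sides come out with a reaction energy that comes to -5.1 kcal/mol in electronic energy between the separate, relaxed molecules of the two sides at B3LYP/6-31G(d)//B3LYP-D3(BJ)/def2-SVP in the gas phase. Now the shift. In electronic energy in the gas phase, the change from B3LYP-D3(BJ)/def2-SVP to B3LYP/6-31G(d)//B3LYP-D3(BJ)/def2-SVP raises the barrier, counted from the reactant at its lowest located minimum, by 1.5 kcal/mol.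

ωB97X-D/def2-SVP comes next, as its name carries the basis set of the geometry's own level. What does it give? The answer is a barrier of 22.9 kcal/mol in electronic energy above the reactant at its lowest located minimum at ωB97X-D/def2-SVP//B3LYP-D3(BJ)/def2-SVP in the gas phase. For the two sides I note a reaction energy that comes to 1.0 kcal/mol in electronic energy between the separate, relaxed molecules of the two sides at ωB97X-D/def2-SVP//B3LYP-D3(BJ)/def2-SVP in the gas phase. In electronic energy in the gas phase, the change from B3LYP-D3(BJ)/def2-SVP to ωB97X-D/def2-SVP//B3LYP-D3(BJ)/def2-SVP raises the barrier, counted from the reactant at its lowest located minimum, by 5.7 kcal/mol.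

Three names remain, all with one basis set, so I take them functional by functional. I start with PBE0-D3(BJ)/def2-TZVP. The calculation has a barrier of 21.4 kcal/mol in electronic energy above the reactant at its lowest located minimum at PBE0-D3(BJ)/def2-TZVP//B3LYP-D3(BJ)/def2-SVP in the gas phase. I pair it with a reaction energy that comes to 5.1 kcal/mol in electronic energy between the separate, relaxed molecules of the two sides at PBE0-D3(BJ)/def2-TZVP//B3LYP-D3(BJ)/def2-SVP in the gas phase. In electronic energy in the gas phase, the change from B3LYP-D3(BJ)/def2-SVP to PBE0-D3(BJ)/def2-TZVP//B3LYP-D3(BJ)/def2-SVP raises the barrier, counted from the reactant at its lowest located minimum, by 4.2 kcal/mol.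

On to M06-2X/def2-TZVP. I write down a barrier of 25.1 kcal/mol in electronic energy above the reactant at its lowest located minimum at M06-2X/def2-TZVP//B3LYP-D3(BJ)/def2-SVP in the gas phase. Then I add a reaction energy that comes to 0.0 kcal/mol in electronic energy between the separate, relaxed molecules of the two sides at M06-2X/def2-TZVP//B3LYP-D3(BJ)/def2-SVP in the gas phase. In electronic energy in the gas phase, the change from B3LYP-D3(BJ)/def2-SVP to M06-2X/def2-TZVP//B3LYP-D3(BJ)/def2-SVP raises the barrier, counted from the reactant at its lowest located minimum, by 7.9 kcal/mol.

One name is left, ωB97M-V/def2-TZVP. Its single point yields a barrier of 25.4 kcal/mol in electronic energy above the reactant at its lowest located minimum at ωB97M-V/def2-TZVP//B3LYP-D3(BJ)/def2-SVP in the gas phase. The other quantity is a reaction energy that comes to 0.9 kcal/mol in electronic energy between the separate, relaxed molecules of the two sides at ωB97M-V/def2-TZVP//B3LYP-D3(BJ)/def2-SVP in the gas phase. In electronic energy in the gas phase, the change from B3LYP-D3(BJ)/def2-SVP to ωB97M-V/def2-TZVP//B3LYP-D3(BJ)/def2-SVP raises the barrier, counted from the reactant at its lowest located minimum, by 8.2 kcal/mol.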